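`O=[C:5]1[O:2][C@H:7]2[CH:8]=[CH:1][C@:11]1(F)[CH:6]=[C:4]2c1ccccn1`

Let us start with what is on the board. C11 carries the fluorine and the lactone carbonyl carbon C5. C7, at the other bridgehead, carries one hydrogen and the lactone oxygen O2, and C4, right next to C7, carries the pyridyl group. The ring of six carbons holds two double bonds, C1-C8 and C6-C4, and the C5 and O2 pair spans it from C11 to C7.

We write the step as `O=[C:5]1[O:2][C@H:7]2[CH:8]=[CH:1][C@:11]1(F)[CH:6]=[C:4]2c1ccccn1>>O=[C:5]=[O:2].F[c:11]1[cH:1][cH:8][cH:7][c:4](-c2ccccn2)[cH:6]1`.

The step drawn here, read from left to right, is a retro-Diels-Alder loss of carbon dioxide from the bicyclic adduct of a 2-pyrone and an alkyne.

Reading the drawing, we see C11-C5 and C7-O2 break, O2-C5 rises to a double bond, and the six ring carbons end up as a benzene ring bearing the fluorine and the pyridyl group.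

From these structures the forecaster expected a single pericyclic event through one transition state, with no intermediate. It reasoned that the two breaking bonds would not be equivalent. The forecaster thought C7-O2 would be the weaker partner, and it pictured the positive character left at C7 spreading over the neighbouring alkene and, mistakenly, C4, which is the middle carbon of an allyl unit; such a charge would spread to C1 and C6. It argued that the fluorine on C11 should make charge build-up there unfavourable early on, so C11-C5 should snap later. C7-O2 was thought to lead. The forecaster judged the driving force to be large, and it thought the barrier should benefit from that. It pictured the transition state roughly midway, with both bonds clearly lengthened.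

Now we fix our convention: barriers are counted from the minimum at the reactant end of the path; unless something else is named they are given in electronic energy, in the gas phase, at B3LYP-D3(BJ)/def2-SVP. For the bonds, the bond orders are of Wiberg's kind, in the IAO basis.

The atoms to watch are C5, C11, C7 and O2. 24% into the stretch of the path in which the bonds change, the electronic energy at B3LYP-D3(BJ)/def2-SVP in the gas phase stands at 12.2 kcal/mol above the minimum at the reactant end of the path; C11-C5 is 1.72 Å long (bond order 0.69), C7-O2 is 1.80 Å long (0.61).

Where does the transition state lie? The transition state lies at 34% of the stretch of the path in which the bonds change.

How far have the two breaking bonds travelled there? The blind forecast that the transition state would be central does not hold: the two breaking bonds have made 39% of their change in bond order at the transition state, on average: by that measure (under 40% early, over 60% late) it is early; where it lies on the way, in per cent of the stretch, is another measure.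

How high is the pass? The calculation gives an 18.4 kcal/mol barrier in electronic energy above the minimum at the reactant end of the path at ωB97M-V/def2-TZVP//B3LYP-D3(BJ)/def2-SVP in the gas phase. Beside it stands a 13.6 kcal/mol barrier in electronic energy above the minimum at the reactant end of the path at B3LYP-D3(BJ)/def2-SVP in the gas phase. The blind forecast of 26.0 kcal/mol for the barrier in electronic energy above the minimum at the reactant end of the path at B3LYP-D3(BJ)/def2-SVP in the gas phase lies 12.4 kcal/mol over the calculated value.

On the sequence of the two breaking bonds, the blind forecast that C7-O2 would change before C11-C5 along the path has the numbers leaning in its favour: the bond orders put C7-O2 ahead, though not by enough on every measure for a firm call. The forecast that the path would run in one stage holds: the path has a single stage.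

We go on along the path and look again at C11-C5 and C7-O2. 95% into the stretch of the path in which the bonds change, the electronic energy at B3LYP-D3(BJ)/def2-SVP in the gas phase stands at 25.5 kcal/mol below the minimum at the reactant end of the path; C11-C5 is 2.36 Å long (bond order 0.07), C7-O2 is 2.31 Å long (0.03). At 95% of that stretch the path is not yet at its end: the energy there lies 31.8 kcal/mol above the minimum at the product end of the path. The step as a whole comes out at a -57.3 kcal/mol reaction energy in electronic energy between the minima at the two ends of the path at B3LYP-D3(BJ)/def2-SVP in the gas phase.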